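Take the step `c1cc[c:5]([O:8][C:4](c2ccoc2)=[S:6])cc1>>c1cc[c:5]([S:6][C:4](c2ccoc2)=[O:8])cc1` and start with the bonds: C5-S6 has to form and C5-O8 has to break. As drawn, from left to right, this step is a 1,3 shift of an aryl group from oxygen to sulfur in O-aryl thiono compounds. What else changes in the drawing? O8-C4 rises to a double bond, and C4-S6 drops to a single bond.

Now look at what sits on these atoms. C5 is the ring carbon of the phenyl group that changes partner. C4 carries the furan ring through one of its ring carbons, and it stays bonded to O8, to S6 and to that ring on both sides of the arrow. You therefore have four atoms to watch, C5, O8, C4 and S6, and two rings that stand beside the action. What do you want to know? How long are the two bonds at C5 at the saddle point? How far has each one come? How high is the climb, and where does the step end?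

Begin with the geometry. The reactant has C5-O8 measuring 1.39 Å at the reactant end of the path, and the product has C5-S6 measuring 1.78 Å at the product end of the path. Between them, the optimised structure of the saddle point has 2.29 Å for C5-S6 and 1.88 Å for C5-O8 at the transition state, with a single imaginary frequency of 570i cm-1. Which bond carries the motion in that mode? Of the stretching of the two forming and breaking bonds in the imaginary mode, C5-O8 makes up 72%.

To judge progress you need a scale, and here bond orders are Wiberg bond orders in the IAO basis and charges are IAO charges, at B3LYP-D3(BJ)/def2-SVP. Which of the two has come further? C5-S6 stands at 52% of its change in bond order at the transition state, and C5-O8 stands at 55% of its change in bond order. C5-O8 and C5-S6 are about equally far along at the transition state. The two bonds at C4 take part as well, with an O8-C4 bond order of 1.44 at the transition state and a C4-S6 bond order of 1.34. And where does this point lie on the way across? The saddle point is central, and the path has a single stage.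

What happens to the charge on the two atoms that trade places at C5? For the oxygen, the calculation has -0.29 e on O8 at the reactant end of the path, beside -0.37 e on O8 at the transition state. For the sulfur, the pair is -0.15 e on S6 at the reactant end of the path and -0.04 e on S6 at the transition state.

Now, what does the passage cost? Here the level is ωB97M-V/def2-TZVP//B3LYP-D3(BJ)/def2-SVP in the gas phase, the energies are given in electronic energy and a barrier is counted from the reactant at its lowest located minimum, unless something else is named. The climb to the saddle point comes out as a barrier of 44.0 kcal/mol at ωB97M-V/def2-TZVP//B3LYP-D3(BJ)/def2-SVP in the gas phase, in electronic energy, above the reactant at its lowest located minimum. The step ends at a reaction energy of -10.2 kcal/mol at ωB97M-V/def2-TZVP//B3LYP-D3(BJ)/def2-SVP in the gas phase, in electronic energy, between the reactant and the product, each at its lowest located minimum.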